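`O[C:4](O)=[O:9].C[C:2](C)=[CH2:7]`

The bonds to be made are C2-C4 and C7-O9, and the double bonds to be given up are C2-C7 and C4-O9, in the reaction `O[C:4](O)=[O:9].C[C:2](C)=[CH2:7]>>C[C:2]1(C)[C:4](O)(O)[O:9][CH2:7]1`. A carbon-carbon bond forms, a carbon-oxygen bond forms, a carbon-carbon double bond becomes a single bond and a carbon-oxygen double bond becomes a single bond: this pattern the step shares with the other members of its class, steps that start from two molecules, all from a public data set, all recomputed alike. Of a structure only the changing bonds, and which of them have an atom in common, decide on membership; 10 non-hydrogen atoms is the largest member's size. One molecule is carbonic acid, whose central carbon C4 carries two hydroxyl groups and a double bond to O9. The other is isobutene: C2 carries two methyl groups and a double bond to C7, a methylene end with two hydrogens. Of the two alkene carbons, C2, the one with the methyl groups, is the atom that bonds to the carbon of the acid. The methylene end C7 is the atom that bonds to the oxygen O9. Each molecule contributes two adjacent atoms, C2 and C7 from the alkene, C4 and O9 from the acid. At the saddle point these reacting atoms form a ring of four atoms. The product is an oxetane, a saturated ring of three carbons and one oxygen. In it C2 bears two methyl groups and is bonded to C4 and C7, C4 bears two hydroxyl groups beside the ring oxygen O9, and C7 is a ring methylene group bonded to O9. Electronic energies in the gas phase, barriers from the separated molecules; both levels on geometries from B3LYP-D3(BJ)/def2-SVP. The barrier of this step: 63.4 kcal/mol at B3LYP-D3(BJ)/def2-SVP; 65.8 kcal/mol at ωB97M-V/def2-TZVP; the move, +2.4 kcal/mol. For that change the class's median is +1.0 kcal/mol over 193 steps computed alike; eight of ten lie between -0.5 kcal/mol and +3.1 kcal/mol; this step lies inside that span. Here the allowance outweighs the class's median move, +1.0 kcal/mol; for a next step computed alike expect the barrier at ωB97M-V/def2-TZVP within 2.1 kcal/mol of its barrier at B3LYP-D3(BJ)/def2-SVP plus the class's median: in the class itself that held for eight of ten or more of the steps. Left as it stands, this step's 63.4 kcal/mol at B3LYP-D3(BJ)/def2-SVP lies 2.4 kcal/mol from its barrier at ωB97M-V/def2-TZVP; the sum with the median, 64.4 kcal/mol, is 1.4 kcal/mol off, within the allowance. This step belongs to the 193 steps counted.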